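Question: which bonds change in the step `C[N-:3][N+:6]#[C:8]C(F)(F)F.COC(=O)[C:1]#[N:7]>>COC(=O)[c:1]1[n:3](C)[n:6][c:8](C(F)(F)F)[n:7]1`, what does its transition state look like, and how high is the barrier?

Answer: on the left, one molecule has a methyl group on N3 and a trifluoromethyl group on C8, with N6 between these two atoms; the other has an ester group on C1, and N7 at its end carries no group. Partner A is `C[N-:3][N+:6]#[C:8]C(F)(F)F`, which bears N3, N6 and C8, and partner B is `COC(=O)[C:1]#[N:7]`, which bears C1 and N7. As drawn, from left to right, this step is a 1,3-dipolar cycloaddition of a nitrile imine to a nitrile. As drawn, two bonds form: C8-N7 joins the carbon bearing the trifluoromethyl group to the nitrogen of the cyano group, and N3-C1 joins the methylated nitrogen to the carbon bearing the ester group. The product is a five-membered ring. The drawing leaves these questions open. How long are the new bonds at the transition state? Which partner gives electrons, and what does it cost to bend each partner into shape? Where does the step end?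

Along the path the bonds change in one stage. The optimised saddle point, with a single imaginary frequency of 295i cm-1, has C8-N7 at 2.08 Å and N3-C1 at 2.35 Å at the transition state. The closed ring has C8-N7 at 1.35 Å at the product end of the path and N3-C1 at 1.37 Å. By bond order is meant the Wiberg bond order in the IAO basis, by charge the IAO charge, at B3LYP-D3(BJ)/def2-SVP. How far has each new bond come? The transition state carries a bond order of 0.29 for C8-N7 at the transition state and a bond order of 0.17 for N3-C1. In terms of progress, C8-N7 stands at 21% of its change in bond order, and N3-C1 stands at 13% of its change in bond order. The two forming bonds have made 17% of their change in bond order on average, and this is an early transition state. Among the bonds already drawn in the two partners, the calculation has a bond order of 1.51 for N6-N3 at the transition state, a bond order of 1.98 for C8-N6 and a bond order of 2.63 for N7-C1.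

Now the electrons: partner A has given up 0.06 e of charge at the transition state, and partner B has taken up 0.06 e of charge at the transition state. The remaining questions concern energies. Unless something else is named, an energy here is an electronic energy at ωB97M-V/def2-TZVP on geometries from B3LYP-D3(BJ)/def2-SVP in the gas phase, and a barrier is counted from the complex of the two partners. The cost of bending comes next: the electronic distortion energy of partner B at B3LYP-D3(BJ)/def2-SVP in the gas phase, 1.4 kcal/mol, is smaller than that of partner A, 13.7 kcal/mol. The two bent partners then meet with an electronic interaction energy of -12.8 kcal/mol between the two distorted partners at the transition state at B3LYP-D3(BJ)/def2-SVP in the gas phase. How high is the barrier? The calculation gives a barrier of 11.0 kcal/mol in electronic energy above the complex of the two partners at ωB97M-V/def2-TZVP//B3LYP-D3(BJ)/def2-SVP in the gas phase. The path closes with a reaction energy in electronic energy between the minima at the two ends of the path at ωB97M-V/def2-TZVP//B3LYP-D3(BJ)/def2-SVP in the gas phase that comes to -92.2 kcal/mol.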